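Student: How high is the barrier for this fragmentation, and how far does the number depend on the level at which it is evaluated?

Start with the bonds. In `N[C@@H:2](O)[O:3][CH:6]=O` the carbon C2 carries an amino group, a hydroxyl group, the hydrogen H2 and the oxygen O3, and O3 is joined to the formyl carbon C6. The products are `N[C:2](O)=[O:3]` and `O=[CH2:6]`. To get there, C6-H2 forms, C2-H2 breaks and C6-O3 breaks, while C2-O3 rises to a double bond. The hydrogen therefore passes from C2 to C6, and C6 lets go of O3 in the same step. At the saddle point the reacting atoms C2, H2, C6 and O3 form a ring of four atoms.

What does such a hydrogen shift cost, and where does the product side lie in energy? Before any energy, the convention: the level is B3LYP-D3(BJ)/def2-SVP in the gas phase and the energies are given in electronic energy, unless something else is named; a barrier is counted from the minimum at the reactant end of the path. All geometries, the saddle point and the minima on both sides, were optimised at that level, and every other level is a single point on them.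

At the geometry's own level the calculation finds a 51.6 kcal/mol barrier in electronic energy above the minimum at the reactant end of the path at B3LYP-D3(BJ)/def2-SVP in the gas phase. For the two ends of the path it returns a reaction energy in electronic energy between the minima at the two ends of the path at B3LYP-D3(BJ)/def2-SVP in the gas phase that comes to -9.8 kcal/mol.

Now the next level by name. What does it make of the same saddle point? The single points yield a 56.2 kcal/mol barrier in electronic energy above the minimum at the reactant end of the path at M06-2X/def2-TZVP//B3LYP-D3(BJ)/def2-SVP in the gas phase. Against the geometry's own level, in electronic energy in the gas phase, the change from B3LYP-D3(BJ)/def2-SVP to M06-2X/def2-TZVP//B3LYP-D3(BJ)/def2-SVP raises the barrier, counted from the minimum at the reactant end of the path, by 4.5 kcal/mol. The product side comes with a reaction energy in electronic energy between the minima at the two ends of the path at M06-2X/def2-TZVP//B3LYP-D3(BJ)/def2-SVP in the gas phase that comes to -4.5 kcal/mol.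

The third level is left. Here the computed result is a 54.7 kcal/mol barrier in electronic energy above the minimum at the reactant end of the path at ωB97M-V/def2-TZVP//B3LYP-D3(BJ)/def2-SVP in the gas phase, and beside it stands a reaction energy in electronic energy between the minima at the two ends of the path at ωB97M-V/def2-TZVP//B3LYP-D3(BJ)/def2-SVP in the gas phase that comes to -6.3 kcal/mol. As for the shift, in electronic energy in the gas phase, the change from B3LYP-D3(BJ)/def2-SVP to ωB97M-V/def2-TZVP//B3LYP-D3(BJ)/def2-SVP raises the barrier, counted from the minimum at the reactant end of the path, by 3.1 kcal/mol.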